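`[H]/N=[C:4](\[NH:3]O)[N:2](N)[CH:5]=C`

N3-C5 has to be made, and N2-C5 and N3-C4 have to be broken, in `[H]/N=[C:4](\[NH:3]O)[N:2](N)[CH:5]=C>>N=[C:4]=[N:2]N.C=[CH:5][NH:3]O`. A class here gathers steps in which the same bonds change; in this step a carbon-nitrogen bond forms, two carbon-nitrogen bonds break and a carbon-nitrogen single bond becomes a double bond; its fellow members are steps that start from one molecule, from a public data set, recomputed here. Membership goes by the changing bonds and by which of them share an atom, not by what else the molecule bears; the largest member has 10 non-hydrogen atoms.

The reactant is a single molecule, a substituted guanidine with C4 as its guanidine carbon. C4 carries three nitrogens: N2, N3 and an imine nitrogen that is joined by a double bond and bears one hydrogen. N3 bears one hydrogen and a hydroxyl group. N2 bears an amino group and a vinyl group attached through C5, which holds one hydrogen and is double-bonded to a terminal methylene carbon. In the reactant, C5 and N3 are linked through N2 and C4, and these four are the reacting atoms. At the saddle point they form a ring of four atoms. N2-C4 rises to a double bond. The step gives two molecules. One is a carbodiimide, in which C4 now bears two nitrogens, each by a double bond. The other is a hydroxylamine, in which N3 now bears the vinyl group through the new bond to C5.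

The geometries come from B3LYP-D3(BJ)/def2-SVP; the barriers, electronic energies in the gas phase, count from the minimum at the reactant end of the path. This step's barrier is 71.8 kcal/mol at B3LYP/def2-SVP and 72.6 kcal/mol at B3LYP-D3(BJ)/def2-SVP: it moves by +0.8 kcal/mol. Its class, 162 steps computed alike, has a median of -0.7 kcal/mol for that change, with eight of ten from -1.6 kcal/mol to +0.2 kcal/mol: this step lies over the upper end of that span. The class moves by -0.7 kcal/mol in the median, by less than its allowance; on a single step the median may help or not; for a next step of this class computed alike, add the class's median to its barrier at B3LYP/def2-SVP and allow 0.9 kcal/mol either way for the barrier at B3LYP-D3(BJ)/def2-SVP: it held in eight of ten or more of these steps. If nothing is added, this step's barrier at B3LYP/def2-SVP is 0.8 kcal/mol off the one at B3LYP-D3(BJ)/def2-SVP; the sum with the median, 71.1 kcal/mol, is 1.5 kcal/mol off, outside the allowance; here the barrier at B3LYP/def2-SVP taken as it is lies nearer than the sum. This step is itself among the 162 steps counted.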